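`C1CC1[N+:3](=[CH2:7])[O-:6].C/[N:2]=[CH:9]/CC(F)F`

Student: When people quote "the barrier" for this reaction, which number do they mean?

Tutor: Start with the ring of five reacting atoms in which the bonds change: C7, N3 and O6 from one molecule, N2 and C9 from the other, in `C1CC1[N+:3](=[CH2:7])[O-:6].C/[N:2]=[CH:9]/CC(F)F>>C[N:2]1[CH2:7][N:3](C2CC2)[O:6][C@H:9]1CC(F)F`. The step drawn here, read from left to right, is a 1,3-dipolar cycloaddition of a nitrone to an imine. The new bonds are C7-N2 and O6-C9. C7-N3 drops to a single bond, and so does N2-C9. The shape of the transition state is exo, with the methyl group on N2 pointing away from N3.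

Now your question can be put in exact terms. How high does this saddle point stand above the separated molecules? What happens to that height when the geometries stay as they are and the energy comes from another method? And where does the path end?

A barrier is a difference between two energies, and each of those energies has to be defined before any height can be quoted. Throughout this answer, unless the sentence names something else, read every energy as electronic energy at ωB97M-V/def2-TZVP on geometries from B3LYP-D3(BJ)/def2-SVP in the gas phase and every barrier as measured from the separated molecules. On that footing, the step has a barrier of 15.7 kcal/mol above the separated molecules, in electronic energy at ωB97M-V/def2-TZVP//B3LYP-D3(BJ)/def2-SVP in the gas phase.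

Next, keep the same structures and change only the method behind the energy. With the saddle point and the minima on both sides kept as optimised at B3LYP-D3(BJ)/def2-SVP, the barrier in electronic energy above the separated molecules in the gas phase comes to 12.2 kcal/mol at B3LYP-D3(BJ)/def2-SVP, 15.1 kcal/mol at PBE0-D3(BJ)/def2-TZVP, 15.9 kcal/mol at ωB97X-D/6-311+G(d,p) and 15.7 kcal/mol at ωB97M-V/def2-TZVP.

Take the level that produced the geometries as the reference: from B3LYP-D3(BJ)/def2-SVP to PBE0-D3(BJ)/def2-TZVP//B3LYP-D3(BJ)/def2-SVP the barrier, counted from the separated molecules, rises by 2.9 kcal/mol; both barriers are in electronic energy in the gas phase. Keeping that reference, from B3LYP-D3(BJ)/def2-SVP to ωB97X-D/6-311+G(d,p)//B3LYP-D3(BJ)/def2-SVP the barrier, counted from the separated molecules, rises by 3.7 kcal/mol; both barriers are in electronic energy in the gas phase.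

The path ends at the closed ring of `C[N:2]1[CH2:7][N:3](C2CC2)[O:6][C@H:9]1CC(F)F`, with C7, N3, O6, C9 and N2 as its members. The step shows a -14.1 kcal/mol reaction energy between the minima at the two ends of the path, in electronic energy at B3LYP-D3(BJ)/def2-SVP in the gas phase. The step has a -19.5 kcal/mol reaction energy between the minima at the two ends of the path, in electronic energy at ωB97M-V/def2-TZVP//B3LYP-D3(BJ)/def2-SVP in the gas phase.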